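The dimethoxyboryl member: `COC(=O)[N-:3][N+:5](C)=[CH2:2].COB(OC)[C:1]#[CH:7]>>COB(OC)[C:1]1=[CH:7][CH2:2][N:5](C)[N:3]1C(=O)OC`

The methoxymethyl member: `COC(=O)[N-:3][N+:5](C)=[CH2:2].COC[C:1]#[CH:7]>>COC[C:1]1=[CH:7][CH2:2][N:5](C)[N:3]1C(=O)OC`

Taken from left to right as drawn, each of the two reactions is a 1,3-dipolar cycloaddition of an azomethine imine to an alkyne.

The same azomethine imine stands on the left-hand side of both reactions: N3 carries the negative charge and a methoxycarbonyl group, N5 carries the positive charge and a methyl group, and N5 is double-bonded to the methylene carbon C2. Its partner on that side is in each case a terminal alkyne, with C1 and C7 joined by a triple bond, a hydrogen on C7 and the varied group on C1. The right-hand side of each reaction is a single molecule, a five-membered ring of C1, C7, C2, N5 and N3, and it carries no formal charges.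

Two bonds are new on the right-hand side of both reactions: C2-C7 and N3-C1. No bond between the labelled atoms is gone. C2-N5, double on the left, drops to a single bond, and C7-C1, triple on the left, is a double bond on the right.

The one group that is changed sits on C1, an atom whose bonds change, on both sides. In the dimethoxyboryl member, boron is bonded directly to C1 and carries two methoxy groups. In the methoxymethyl member, a methylene carbon is bonded to C1 and carries one methoxy group through its oxygen. On the right-hand side, C1 is the ring carbon bonded to N3 and double-bonded to C7.

Neither the kind of energy nor the medium changes: each number is an electronic reaction energy in the gas phase; reactants and products keep the structures optimised at B3LYP-D3(BJ)/def2-SVP, at whichever level their energy is computed; a difference of 1.0 kcal/mol or less is too close to call; above that, the lower reaction energy is the more negative or less positive one; a reaction energy is, for both members, the difference between the separate, relaxed molecules of the two sides, left-hand side subtracted from right-hand side.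

The reaction energies at B3LYP-D3(BJ)/def2-SVP are -65.3 kcal/mol (the dimethoxyboryl member) and -70.1 kcal/mol (the methoxymethyl member); the two differ by 4.8 kcal/mol, with the methoxymethyl member the lower.

At B3LYP-D3(BJ)/def2-TZVP the reaction energy of the dimethoxyboryl member is -55.5 kcal/mol and that of the methoxymethyl member -60.5 kcal/mol, so that the methoxymethyl member lies 5.0 kcal/mol lower.

The methoxymethyl member's reaction energy less the dimethoxyboryl member's equals the energy of an exchange on paper, in which the methoxymethyl member's reaction runs forwards and the dimethoxyboryl member's backwards.

From B3LYP-D3(BJ)/def2-SVP to B3LYP-D3(BJ)/def2-TZVP, +9.8 kcal/mol is the shift of the dimethoxyboryl member's reaction energy and +9.6 kcal/mol that of the methoxymethyl member's; with its sign, the difference is -4.8 kcal/mol before and -5.0 kcal/mol after the change, 0.2 kcal/mol apart.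

For this class the count runs over 263 pairs, which draw on 257 reactions: a pair's difference changes by a median of 0.4 kcal/mol, against 9.1 kcal/mol for a reaction energy alone, both as sizes; in eight pairs out of ten the change is 0.8 kcal/mol or less; a lower member is named at B3LYP-D3(BJ)/def2-SVP in 197 pairs; at B3LYP-D3(BJ)/def2-TZVP that member stays lower in 189, gives way in none, and the call is too close in 8; the pairs counted for the class include this pair.

In the case of one more pair from this class, take the difference at B3LYP-D3(BJ)/def2-TZVP to be its value at B3LYP-D3(BJ)/def2-SVP: within 0.8 kcal/mol of that value eight times out of ten; the ranking is kept in 189 of 197 ranked pairs; one reaction energy alone shifts by 9.1 kcal/mol in the median, at least double the 0.4 kcal/mol of a difference; the counts compare one setting with the other and give no verdict on either level.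

This pair: a change of 0.2 kcal/mol in the difference, within the 0.8 kcal/mol that covers eight pairs in ten; and the methoxymethyl member keeps the lower reaction energy from B3LYP-D3(BJ)/def2-SVP to B3LYP-D3(BJ)/def2-TZVP.

How often such an estimate holds was counted on some computed cases of the class; for further cases it may hold less often.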